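What the forecaster could see was the structures, the bonds that change, the level and the medium; what it could not see was any number of the calculation, neither an energy nor a length nor a bond order. The step as drawn is `[H]/[N:4]=[CH:3]/NC=O>>O=CN[C-:3]=[NH2+:4]`. On the left, C3 carries H3, a double bond to N4 and a single bond to the nitrogen of the formylamino group, and N4 bears one further hydrogen. On the right, the former H3 stands on N4, which now bears two hydrogens and a formal positive charge, while C3 bears no hydrogen and a formal negative charge. The formyl group, with its carbon-oxygen double bond, is drawn unchanged on both sides, and so is the single bond from C3 to the formylamino nitrogen. One bond forms and one breaks: N4-H3 is the new bond, and C3-H3 is lost. The reacting atoms form a ring of three atoms in the transition state, namely C3, N4 and H3.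

The forecaster reasoned that H3 would have to move within a tight three-centre arrangement. It thought that the C3-H3 bond would be poorly aligned with the pi system it would have to exploit. The forecaster pictured the product as a carbene at C3 with a nitrogen on each side. It judged that the double-bonded starting compound should be considerably more stable than that carbene, even with the help of the two nitrogens and the formyl group. The formylamino group was expected to weaken donation into the carbene centre, which should work against the product. The forecaster expected the shift to be slow even in the reverse direction, from carbene to imine. It expected the forward barrier to be that intrinsic cost with the full endothermicity added on top. The forecaster concluded that so endothermic a step should have a late transition state resembling the product. The forecaster pictured H3 already well detached from C3 and fairly close to N4, with the C3-H3 distance stretched and the N4-H3 distance already short.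

In the computed profile, the path has a single stage. Energies enter here, and energies are given in electronic energy at M06-2X/def2-TZVP//B3LYP-D3(BJ)/def2-SVP in the gas phase, unless something else is named, and a barrier is counted from the minimum at the reactant end of the path. The step carries a reaction energy of 22.5 kcal/mol in electronic energy between the minima at the two ends of the path at M06-2X/def2-TZVP//B3LYP-D3(BJ)/def2-SVP in the gas phase. The climb itself comes out as a barrier in electronic energy above the minimum at the reactant end of the path at M06-2X/def2-TZVP//B3LYP-D3(BJ)/def2-SVP in the gas phase that comes to 77.0 kcal/mol. The blind forecast of 76.0 kcal/mol for the barrier in electronic energy above the minimum at the reactant end of the path at M06-2X/def2-TZVP//B3LYP-D3(BJ)/def2-SVP in the gas phase came out 1.0 kcal/mol too low, which counts as a hit.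

The geometry of the shift comes next, beginning with the bond that breaks. The calculation starts this bond with C3-H3 measuring 1.11 Å at the reactant end of the path. Next comes C3-H3 measuring 1.28 Å at the transition state. The forecast of 1.40 Å for C3-H3 came out 0.12 Å too long. The bond that forms ends the path with N4-H3 measuring 1.03 Å at the product end of the path. For this same bond the optimised structure has N4-H3 measuring 1.31 Å at the transition state. The forecast of 1.25 Å for N4-H3 came out 0.06 Å too short, which counts as a hit.

Two further measures now enter: the bond orders are of Wiberg's kind, in the IAO basis and the charges are IAO charges, at B3LYP-D3(BJ)/def2-SVP. Among the reacting atoms the calculation sets C3 with a charge of 0.13 e at the reactant end of the path beside C3 with a charge of -0.07 e at the transition state. The migrating atom appears as H3 with a charge of 0.11 e at the reactant end of the path and H3 with a charge of 0.25 e at the transition state. The third reacting atom is N4 with a charge of -0.46 e at the reactant end of the path and N4 with a charge of -0.46 e at the transition state. For the three bonds at the centre of the step, the calculation has a bond order of 0.39 for N4-H3, a bond order of 0.52 for C3-H3 and a bond order of 1.49 for N4-C3. As for progress, N4-H3 stands at 42% of its change in bond order, and C3-H3 stands at 46% of its change in bond order. On average the two forming and breaking bonds stand at 44% of their change in bond order, alongside a synchronicity of 0.95 at the transition state. The remaining question is where on the path this geometry stands. The blind forecast that the transition state would be late does not hold: this is a central transition state.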